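`C[C:5]1=[C:9](c2ccc(F)cc2)[CH2:2][O:1][S@:6](=O)[CH2:8]1`

How high is the barrier of the step below, and from which zero and at which level is that height counted? The reactant is a six-membered ring of C5, C9, C2, O1, S6 and C8. C5 bears a methyl group and C9 bears a fluorophenyl group, and these two carbons share the ring double bond. C2 is a methylene carbon bonded to C9 and O1. C8 is a methylene carbon bonded to C5 and S6, and S6 also carries a doubly bonded oxygen outside the ring.

The step as drawn is `C[C:5]1=[C:9](c2ccc(F)cc2)[CH2:2][O:1][S@:6](=O)[CH2:8]1>>C[C:5]([C:9](c1ccc(F)cc1)=[CH2:2])=[CH2:8].O=[S:6]=[O:1]`. C8-S6 and C2-O1 break. C8-C5 and C9-C2 rise to a double bond, O1-S6 rises to a double bond, and C5-C9 drops to a single bond. As drawn, from left to right, this step is a retro-hetero-Diels-Alder loss of sulfur dioxide from a sultine to a diene.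

From these structures the forecaster reasoned that the weak and polarized C2-O1 bond would make the barrier easier to cross. It reasoned that two sigma bonds would be traded for two pi bonds and a strengthened sulfur-oxygen pi bond. The fluorophenyl group should gain conjugation with the new double bond at C2. The forecaster judged that the exchange would still stay uphill in electronic energy.

Which height does the calculation give? Energies are given in electronic energy at ωB97M-V/def2-TZVP//B3LYP-D3(BJ)/def2-SVP in the gas phase, unless something else is named, and a barrier is counted from the reactant at its lowest located minimum. The path computed for this step runs through the exo saddle point, though the endo one is lower in energy. The step has to cross a 26.9 kcal/mol barrier in electronic energy above the reactant at its lowest located minimum at ωB97M-V/def2-TZVP//B3LYP-D3(BJ)/def2-SVP in the gas phase. The blind forecast of 26.0 kcal/mol for the barrier in electronic energy above the reactant at its lowest located minimum at ωB97M-V/def2-TZVP//B3LYP-D3(BJ)/def2-SVP in the gas phase was 0.9 kcal/mol too low, which counts as a hit.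

The minimum at the reactant end of the path is a second starting point. Counted from there, the same saddle point has a 24.8 kcal/mol barrier in electronic energy above the minimum at the reactant end of the path at ωB97M-V/def2-TZVP//B3LYP-D3(BJ)/def2-SVP in the gas phase.

Next comes the level of theory. Keeping the structures of the saddle point and of the minima on both sides as B3LYP-D3(BJ)/def2-SVP gave them, the barrier in electronic energy above the reactant at its lowest located minimum in the gas phase is 21.3 kcal/mol at B3LYP-D3(BJ)/def2-SVP, 30.5 kcal/mol at M06-2X/6-31G(d), 30.1 kcal/mol at ωB97X-D/def2-SVP, 26.1 kcal/mol at ωB97X-D/def2-TZVP and 26.9 kcal/mol at ωB97M-V/def2-TZVP. Taking the shifts singly, set against B3LYP-D3(BJ)/def2-SVP, M06-2X/6-31G(d)//B3LYP-D3(BJ)/def2-SVP raises the barrier, counted from the reactant at its lowest located minimum, by 9.2 kcal/mol, both in electronic energy in the gas phase. Next, set against B3LYP-D3(BJ)/def2-SVP, ωB97X-D/def2-SVP//B3LYP-D3(BJ)/def2-SVP raises the barrier, counted from the reactant at its lowest located minimum, by 8.8 kcal/mol, both in electronic energy in the gas phase. Last, set against B3LYP-D3(BJ)/def2-SVP, ωB97X-D/def2-TZVP//B3LYP-D3(BJ)/def2-SVP raises the barrier, counted from the reactant at its lowest located minimum, by 4.8 kcal/mol, both in electronic energy in the gas phase.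

What remains is where the step leads. The path ends with a reaction energy in electronic energy between the minima at the two ends of the path at ωB97M-V/def2-TZVP//B3LYP-D3(BJ)/def2-SVP in the gas phase that comes to 4.0 kcal/mol. It also shows a reaction energy in electronic energy between the minima at the two ends of the path at B3LYP-D3(BJ)/def2-SVP in the gas phase that comes to 6.7 kcal/mol. The step has a reaction energy in electronic energy between the separate, relaxed molecules of the two sides at ωB97M-V/def2-TZVP//B3LYP-D3(BJ)/def2-SVP in the gas phase that comes to 10.4 kcal/mol. The blind forecast of 8.0 kcal/mol for the reaction energy in electronic energy between the separate, relaxed molecules of the two sides at ωB97M-V/def2-TZVP//B3LYP-D3(BJ)/def2-SVP in the gas phase was 2.4 kcal/mol too low.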